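Five atoms make up the ring of reacting atoms at the saddle point, and the reaction as drawn names them: `C[N-:4][N+:8]#[C:5]C(F)(F)F.CC[C:2]#[C:1]C>>CC[c:2]1[n:4](C)[n:8][c:5](C(F)(F)F)[c:1]1C`.

As drawn, from left to right, this step is a 1,3-dipolar cycloaddition of a nitrile imine to an alkyne.

Which molecule brings which atoms of that ring? The nitrile imine `C[N-:4][N+:8]#[C:5]C(F)(F)F` brings three, the chain N4, N8, C5. The alkyne `CC[C:2]#[C:1]C` brings two, C1 and C2.

What sits on the chain of three? N4 carries a methyl group and the formal negative charge. N8 carries the formal positive charge and no substituent; it has a single bond to N4 and a triple bond to C5. C5 carries the trifluoromethyl group.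

What sits on the alkyne? C1 and C2 share the triple bond. C1 carries a methyl group and C2 carries an ethyl group, so the two alkyne carbons are different, and the drawing has to say which one goes where.

Which way round do the two molecules join? C5, with its trifluoromethyl group, joins the methyl-bearing C1. N4, with its methyl group, joins the ethyl-bearing C2. C5-C1 forms and N4-C2 forms: these are the two new bonds, and no bond breaks.

What becomes of the triple bonds? In a Kekulé drawing of the product, C1-C2 drops to a double bond and C5-N8 drops to a double bond.

What is new in the product? It is a neutral pyrazole, a five-membered ring closed by the two new bonds. In that ring N4 bears the methyl group, C2 the ethyl group, C1 the methyl group and C5 the trifluoromethyl group, while N8 bears no substituent.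

In this class two molecules meet at the saddle point; level, geometries and harmonic frequencies: B3LYP-D3(BJ)/def2-SVP, gas phase; both barriers count from the separated molecules.

Zero-point energy is what a molecule's vibrations keep at absolute zero; a barrier takes in its change from starting point to saddle point.

This reaction's barrier: 5.3 kcal/mol in electronic energy, 6.1 kcal/mol with zero-point energy; the correction is +0.8 kcal/mol.

In the 108 reactions counted for this class the median correction is +0.8 kcal/mol, four in five from +0.5 kcal/mol to +1.1 kcal/mol.

For a further reaction of the class: its electronic barrier plus 0.8 kcal/mol, margin 0.3 kcal/mol: enough in at least four of five counted reactions.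

For this reaction the sum is 6.1 kcal/mol, the computed barrier 6.1 kcal/mol: a gap of 0.0 kcal/mol, inside the margin.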